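Notes to self on what "the barrier" means for this cycloaddition. Start with the drawings. The diene `[CH:6]1=[CH:7]C2([CH:2]=[CH:9]1)CC2` is a five-membered ring whose saturated carbon is also a corner of a cyclopropane; that spiro carbon sits next to both C7 and C2. In `C/[CH:8]=[CH:1]/[N+](=O)[O-]` the nitro group stands on C1 and the methyl group on C8. C7-C8 forms and C2-C1 forms. C7-C6 and C9-C2 each drop to a single bond, C8-C1 drops to a single bond, and C6-C9 rises to a double bond. The reacting atoms make a ring of six at the transition state, which is endo, and the product is `C[C@H]1[C@H]([N+](=O)[O-])[C@@H]2C=C[C@H]1C21CC1`.

The forecaster reasoned that the nitro group makes the alkene a good acceptor for this diene. It reasoned that the spiro ring locks the diene in the shape needed, so that reaching the saddle point should cost nothing in conformation. The methyl group was expected to push the barrier up slightly. For the reaction energy, the forecaster argued that trading two pi bonds for two sigma bonds should release a lot, and that the bicyclic skeleton and the lost conjugation of the nitro group would take a bit back.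

Convention for what comes next: energies are given in electronic energy at ωB97M-V/def2-TZVP//B3LYP-D3(BJ)/def2-SVP in the gas phase, unless something else is named, and a barrier is counted from the separated molecules. The calculation gives a barrier of 15.5 kcal/mol in electronic energy above the separated molecules at ωB97M-V/def2-TZVP//B3LYP-D3(BJ)/def2-SVP in the gas phase. The blind forecast of 12.0 kcal/mol for the barrier in electronic energy above the separated molecules at ωB97M-V/def2-TZVP//B3LYP-D3(BJ)/def2-SVP in the gas phase came out 3.5 kcal/mol too low. The step as a whole comes with a -27.8 kcal/mol reaction energy in electronic energy between the separate, relaxed molecules of the two sides at ωB97M-V/def2-TZVP//B3LYP-D3(BJ)/def2-SVP in the gas phase. On that side of the profile, the blind forecast of -36.0 kcal/mol for the reaction energy in electronic energy between the separate, relaxed molecules of the two sides at ωB97M-V/def2-TZVP//B3LYP-D3(BJ)/def2-SVP in the gas phase came out 8.2 kcal/mol too low.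

Now the kind of energy. Zero-point energy is the vibrational energy that a molecule keeps even in its lowest state. With it included, the same saddle point has a barrier of 17.3 kcal/mol in electronic energy with zero-point energy above the separated molecules at ωB97M-V/def2-TZVP//B3LYP-D3(BJ)/def2-SVP in the gas phase. For the enthalpy, going from electronic energy to enthalpy at B3LYP-D3(BJ)/def2-SVP in the gas phase moves the barrier, counted from the separated molecules, by 0.9 kcal/mol, which counts as about the same. The harmonic free energy yields a barrier of 30.8 kcal/mol in free energy (harmonic, 1 atm) above the separated molecules at ωB97M-V/def2-TZVP//B3LYP-D3(BJ)/def2-SVP in the gas phase. Treating the low modes differently, I get a barrier of 31.0 kcal/mol in free energy (low modes after Grimme, 1 atm) above the separated molecules at ωB97M-V/def2-TZVP//B3LYP-D3(BJ)/def2-SVP in the gas phase. Changing the standard state leaves a barrier of 28.9 kcal/mol in free energy (harmonic, 1 M) above the separated molecules at ωB97M-V/def2-TZVP//B3LYP-D3(BJ)/def2-SVP in the gas phase.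

Then the starting point of the count. The two partners form a complex, and from it the climb is a barrier of 21.9 kcal/mol in electronic energy above the complex of the two partners at ωB97M-V/def2-TZVP//B3LYP-D3(BJ)/def2-SVP in the gas phase. At the level of the geometry, counted from the complex of the two partners the barrier in electronic energy at B3LYP-D3(BJ)/def2-SVP in the gas phase is 8.5 kcal/mol higher than counted from the separated molecules. One caution: in a basis of this size each partner borrows the other's basis functions once the two are close, which lowers the complex and the transition state by a few kcal/mol against the separated molecules (basis-set superposition).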